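Which groups sit on or next to the reacting atoms of this step? The step is drawn as `COC(=O)[C:4](C(=O)OC)([CH3:7])[O:5][C:1](SC)=[S:2]>>COC(=O)[C:4](C(=O)OC)=[CH2:7].CS[C:1](=[O:5])[SH:2]`. The step drawn here, read from left to right, is a Chugaev elimination. On the left, C4 carries two methyl ester groups, the methyl carbon C7 and the oxygen O5. O5 links C4 to C1, a thiocarbonyl carbon with a methylthio group and a double bond to the sulfur S2.

What is each molecule? The single molecule on the left, `COC(=O)[C:4]([CH3:7])([O:5][C:1](=[S:2])SC)C(=O)OC`, is a diester of malonic acid with both the methyl group and the xanthate oxygen on its central carbon C4. The right side holds two molecules. In `COC(=O)[C:4](C(=O)OC)=[CH2:7]`, an alkene, C4 bears the two ester groups and C7 is a methylene end. In `CS[C:1](=[O:5])[SH:2]`, C1 bears the methylthio group, a double bond to O5 and a single bond to S2, and S2 carries the former H7.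

Where does the new hydrogen on sulfur come from? Among the neighbours of C4, the two ester carbons bear no hydrogen, and C7 bears three, H7 among them. H7 passes from C7 to S2.

Which bonds are new, and which are gone? The H7-S2 bond forms, while H7-C7 and C4-O5 break. C7-C4 rises to a double bond, O5-C1 rises to a double bond, and C1-S2 drops to a single bond.

Both levels are run on one set of geometries, from B3LYP-D3(BJ)/def2-SVP; all energies are electronic energies in the gas phase; reaction energies are differences between the separate, relaxed molecules of the two sides. This step's reaction energy reads 10.2 kcal/mol at M06-2X/def2-TZVP and 9.4 kcal/mol at ωB97M-V/def2-TZVP: the reaction energy shifts by -0.8 kcal/mol. Within the class, over 148 counted steps, the median shift is -0.8 kcal/mol and eight of ten fall between -1.5 kcal/mol and -0.3 kcal/mol; among those counted, this step lies inside that span. On a further step of the class, its reaction energy at M06-2X/def2-TZVP less 0.8 kcal/mol stands for the one at ωB97M-V/def2-TZVP, allowing 0.7 kcal/mol, as far as that span reaches from the median; what the margin covers is the shift's spread among the counted steps, not the error of either level. On this step 10.2 kcal/mol less 0.8 kcal/mol gives 9.4 kcal/mol, which is the value computed at ωB97M-V/def2-TZVP to the tenth.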